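`C[N:9]1[CH:7]=[C:10]([N+](=O)[O-])[C:3](=[O:2])[C:4]1=[O:5]`

Two bonds have to break, N9-C4 and C4-C3. Let us write the step on the board as drawn: `C[N:9]1[CH:7]=[C:10]([N+](=O)[O-])[C:3](=[O:2])[C:4]1=[O:5]>>C/[N:9]=[CH:7]/[C:10]([N+](=O)[O-])=[C:3]=[O:2].[C-:4]#[O+:5]`. Nothing new has to be joined between separate fragments. The step drawn here, read from left to right, is a loss of carbon monoxide from a pyrrole-2,3-dione to an imidoylketene.

Look at the left side. We have a five-membered ring of N9, C7, C10, C3 and C4, with a methyl group on N9, a nitro group on C10, O2 on C3 and O5 on C4. The two breaking bonds both end at C4, so C4 leaves the ring with O5 on it as carbon monoxide. What stays behind is an open chain: N9-C7 rises to a double bond, C10-C7 drops to a single bond, and C3-C10 rises to a double bond, while in the departing carbon monoxide C4-O5 rises to a triple bond.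

The saddle point and the minima on both sides are optimised at B3LYP-D3(BJ)/def2-SVP in the gas phase, and every other level on this board is a single point on those geometries. How high is the saddle point above the reactant, what is the reaction energy, and how far do these numbers differ from one level to the next?

A convention comes first: unless the sentence names something else, read every energy as electronic energy at B3LYP-D3(BJ)/def2-SVP in the gas phase and every barrier as measured from the reactant at its lowest located minimum. For the saddle point itself, the calculation gives a barrier of 38.9 kcal/mol above the reactant at its lowest located minimum, in electronic energy at B3LYP-D3(BJ)/def2-SVP in the gas phase. Taking the whole step, we write down a reaction energy of 35.9 kcal/mol between the separate, relaxed molecules of the two sides, in electronic energy at B3LYP-D3(BJ)/def2-SVP in the gas phase.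

What does the dispersion term contribute? Take that term away and the saddle point carries a barrier of 38.8 kcal/mol above the reactant at its lowest located minimum, in electronic energy at B3LYP/def2-SVP//B3LYP-D3(BJ)/def2-SVP in the gas phase. With the term gone, the whole step has a reaction energy of 31.9 kcal/mol between the separate, relaxed molecules of the two sides, in electronic energy at B3LYP/def2-SVP//B3LYP-D3(BJ)/def2-SVP in the gas phase. At B3LYP-D3(BJ)/def2-SVP, in electronic energy, the D3(BJ) dispersion term moves the barrier, counted from the reactant at its lowest located minimum, by 0.1 kcal/mol: the two values count as about the same.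

Now we put the dispersion term back and change the basis set, which gives a barrier of 34.3 kcal/mol above the reactant at its lowest located minimum, in electronic energy at B3LYP-D3(BJ)/def2-TZVP//B3LYP-D3(BJ)/def2-SVP in the gas phase. Across the whole step we now write a reaction energy of 27.3 kcal/mol between the separate, relaxed molecules of the two sides, in electronic energy at B3LYP-D3(BJ)/def2-TZVP//B3LYP-D3(BJ)/def2-SVP in the gas phase. With B3LYP-D3(BJ)/def2-SVP as the reference, B3LYP-D3(BJ)/def2-TZVP//B3LYP-D3(BJ)/def2-SVP gives a barrier, counted from the reactant at its lowest located minimum, that is 4.6 kcal/mol lower, in electronic energy in the gas phase.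

Keeping that basis set, we move to another functional and note a barrier of 42.7 kcal/mol above the reactant at its lowest located minimum, in electronic energy at PBE0-D3(BJ)/def2-TZVP//B3LYP-D3(BJ)/def2-SVP in the gas phase. Beside it we put a reaction energy of 37.2 kcal/mol between the separate, relaxed molecules of the two sides, in electronic energy at PBE0-D3(BJ)/def2-TZVP//B3LYP-D3(BJ)/def2-SVP in the gas phase. With B3LYP-D3(BJ)/def2-SVP as the reference, PBE0-D3(BJ)/def2-TZVP//B3LYP-D3(BJ)/def2-SVP gives a barrier, counted from the reactant at its lowest located minimum, that is 3.8 kcal/mol higher, in electronic energy in the gas phase.

Two levels remain, each with a functional and a basis set of its own. One of them brings a barrier of 39.0 kcal/mol above the reactant at its lowest located minimum, in electronic energy at M06-2X/6-31G(d)//B3LYP-D3(BJ)/def2-SVP in the gas phase. Next to that goes a reaction energy of 31.8 kcal/mol between the separate, relaxed molecules of the two sides, in electronic energy at M06-2X/6-31G(d)//B3LYP-D3(BJ)/def2-SVP in the gas phase. With B3LYP-D3(BJ)/def2-SVP as the reference, M06-2X/6-31G(d)//B3LYP-D3(BJ)/def2-SVP moves the barrier, counted from the reactant at its lowest located minimum, by no more than 0.1 kcal/mol, in electronic energy in the gas phase: the two values count as about the same.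

The other one, on the final line of the board, brings a barrier of 40.8 kcal/mol above the reactant at its lowest located minimum, in electronic energy at ωB97X-D/6-311+G(d,p)//B3LYP-D3(BJ)/def2-SVP in the gas phase. Next to that goes a reaction energy of 30.5 kcal/mol between the separate, relaxed molecules of the two sides, in electronic energy at ωB97X-D/6-311+G(d,p)//B3LYP-D3(BJ)/def2-SVP in the gas phase. With B3LYP-D3(BJ)/def2-SVP as the reference, ωB97X-D/6-311+G(d,p)//B3LYP-D3(BJ)/def2-SVP gives a barrier, counted from the reactant at its lowest located minimum, that is 1.9 kcal/mol higher, in electronic energy in the gas phase.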